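Let us start with what is drawn on the board. The first partner, `C/[N+:8]([O-:9])=[CH:6]/C1CC1`, carries a methyl group on N8, a formal positive charge on N8 and a formal negative charge on O9, and a cyclopropyl ring on C6. The second, `N#CC[CH:1]=[CH2:7]`, has a bare methylene end at C7, while C1 bears a methylene group that leads on to a cyano group. In the ring product `C[N:8]1[O:9][CH2:7][C@H:1](CC#N)[C@@H:6]1C1CC1` we see what must happen. C6-C1 forms and O9-C7 forms, and the drawn double bonds C6-N8 and C1-C7 each drop to a single bond. The transition state has the exo shape.

How high is the climb? The forecaster reasoned that the cyano group, kept apart by its methylene group, would leave the alkene essentially unactivated. It thought that the cyclopropyl group would do little to help the pairing. The forecaster argued that the groups on C6 and C1 should each add some cost over the simplest case of this kind. For the reaction energy, the forecaster reasoned that trading two pi systems for two sigma bonds in a relaxed ring should release energy, and it thought that the lost delocalisation of the first partner would take some of that back.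

Before any energy we fix our convention: barriers are counted from the separated molecules; unless something else is named they are given in electronic energy, in the gas phase, at ωB97M-V/def2-TZVP//B3LYP-D3(BJ)/def2-SVP. For this saddle point we then get a barrier of 14.4 kcal/mol in electronic energy above the separated molecules at ωB97M-V/def2-TZVP//B3LYP-D3(BJ)/def2-SVP in the gas phase. On the height of the climb, the blind forecast of 17.0 kcal/mol for the barrier in electronic energy above the separated molecules at ωB97M-V/def2-TZVP//B3LYP-D3(BJ)/def2-SVP in the gas phase lies 2.6 kcal/mol over the calculated value. The overall balance is a -32.0 kcal/mol reaction energy in electronic energy between the separate, relaxed molecules of the two sides at ωB97M-V/def2-TZVP//B3LYP-D3(BJ)/def2-SVP in the gas phase. The blind forecast of -25.0 kcal/mol for the reaction energy in electronic energy between the separate, relaxed molecules of the two sides at ωB97M-V/def2-TZVP//B3LYP-D3(BJ)/def2-SVP in the gas phase lies 7.0 kcal/mol over the calculated value.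

Now we move the zero. The two partners can form a complex, and counting from there we find a barrier of 23.9 kcal/mol in electronic energy above the complex of the two partners at ωB97M-V/def2-TZVP//B3LYP-D3(BJ)/def2-SVP in the gas phase. At the level of the geometry itself, counted from the complex of the two partners the barrier in electronic energy at B3LYP-D3(BJ)/def2-SVP in the gas phase is 12.4 kcal/mol higher than counted from the separated molecules. The depth of the complex is no sharp number here: in a double-zeta basis close partners borrow each other's basis functions, and that lowers both the complex and the transition state by a few kcal/mol against the separated molecules.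

Next we keep the geometries and change the level: on the geometries optimised at B3LYP-D3(BJ)/def2-SVP, the saddle point's and those of the minima on both sides, the barrier in electronic energy above the separated molecules in the gas phase comes to 9.3 kcal/mol at B3LYP-D3(BJ)/def2-SVP, 8.8 kcal/mol at B3LYP-D3(BJ)/6-31G(d), 15.1 kcal/mol at B3LYP-D3(BJ)/def2-TZVP, 12.9 kcal/mol at M06-2X/6-311+G(d,p) and 14.4 kcal/mol at ωB97M-V/def2-TZVP. Taking the shifts one at a time, set against B3LYP-D3(BJ)/def2-SVP, B3LYP-D3(BJ)/6-31G(d)//B3LYP-D3(BJ)/def2-SVP moves the barrier, counted from the separated molecules, by 0.4 kcal/mol, which counts as about the same, both in electronic energy in the gas phase. With the triple-zeta basis, set against B3LYP-D3(BJ)/def2-SVP, B3LYP-D3(BJ)/def2-TZVP//B3LYP-D3(BJ)/def2-SVP raises the barrier, counted from the separated molecules, by 5.8 kcal/mol, both in electronic energy in the gas phase. For the remaining functional, set against B3LYP-D3(BJ)/def2-SVP, M06-2X/6-311+G(d,p)//B3LYP-D3(BJ)/def2-SVP raises the barrier, counted from the separated molecules, by 3.7 kcal/mol, both in electronic energy in the gas phase.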